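How high is the barrier when the two rings of an aryl pyrrole turn past each other? This discussion takes one case, `[c:9]1(-[c:8]2[c:6](c(/C=C/C(Nc3ccccc3)=O)c(C(=O)O)[nH:4]2)[CH3:3])[c:2](cc(Cl)c[cH:5]1)[Cl:7]`. The origin of both geometries and energies is the neural network potential OrbMol v2. The drawing shows a pyrrole ring containing N4 and C8, with C8 bonded to C9 of a dichlorophenyl ring. The pyrrole carries a carboxylic acid on the carbon bonded to N4, and the carbon bonded to C6 carries an alkene chain that ends in an amide, whose nitrogen bears a phenyl ring. One chlorine sits on the ring carbon opposite C9. These outer groups stand apart from the moving bond and ride along with their rings. What happens here is a rotation about the bond linking two aromatic rings, through the flat form. Attention then goes to the substituents at either end of that bond. Of the four atoms beside the axis, C2 bears a chlorine, C5 bears a hydrogen, C6 bears a methyl group and N4 bears a hydrogen. The drawing leaves open how the motion runs. Which atoms face each other as the rings pass? How far does the twist between the rings travel? How near do the hydrogens come to their neighbours, and how does the bond C8-C9 respond? Does the end lie level with the start? The twist of one ring against the other goes from about 50° at the outset to 1° at the top and to about 55° at the finish. The dihedral angle C6-C8-C9-C2 is -179° at the top. At the top C6 faces C5 and N4 faces C2. A second flat form, C6 beside C2, was left out. The contacts along this route come next. Where C6 passes C5, the nearest approach is H3···H5 at 2.02 Å. At the top, where N4 meets C2, H4···Cl7 is down to 2.20 Å. Two further geometric readings describe the frame of the molecule. C8-C9 is 1.47 Å at the outset, 1.48 Å at the top and 1.47 Å at the finish. The angle C8-C9-C5 is 119° at all three points. With the geometry in hand, the energies can be read. The zero is the starting minimum, with gas-phase electronic energy. The passage over the top requires a barrier of 5.1 kcal/mol. The path was traced from one starting conformer. The end lies at 0.0 kcal/mol against the start, which counts as level. The potential approximates ωB97M-V with def2-TZVPD.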